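What can be trusted before any number arrives? Only the drawing: `CCS[C@:7](C)([N@@H+:4]1CCC(C)(C)[C@H]1C(=O)N1[C@H](C#N)C[C@@H]2C[C@@H]21)[O-:2].[O:11]=[c:5]1cccc[nH:6]1>>C1(C)(C)CC[N:4]([C@@H]1C(=O)N1[C@@H]2[C@@H](C2)C[C@H]1C#N)[C@@:7](C)(SCC)[OH:2].c1cc[c:5]([n:6]c1)[OH:11]`. On the left, C7 carries an ethylthio group, a methyl group, the negatively charged O2 and the ring nitrogen N4, which bears a positive charge and the hydrogen H4. The ring carbon next to N4 on one side carries an amide group. In the pyridone, N6 bears H6 and lies next to C5, which holds the carbonyl oxygen O11.

Which bonds must change? O2-H6 and H4-O11 form; N4-H4 and N6-H6 break. On the right, O2 is a hydroxyl oxygen, N4 is neutral, O11 carries the former H4 and N6 has lost its hydrogen. As drawn, the step is a proton relay via 2-pyridone which converts a zwitterionic tetrahedral adduct into the neutral one.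

What could one say here with no calculation in hand? The forecaster reasoned that the separated charges on N4 and O2 would be poorly stabilised. It argued that the alkoxide at O2 would be a far stronger base than the amine at N4. The forecaster concluded that the step should be strongly downhill, with an early transition state. It expected thermal and zero-point corrections to flatten the barrier further.

And the two protons? The forecaster judged the alkoxide to be the more demanding partner, so H6 should be the further advanced. It thought that an early transition state would keep O2-H6 well stretched. The forecaster expected H4 to stay largely bound to N4, with N4-H4 only modestly lengthened.

Where, then, do the protons sit at the transition state? The optimised structure has 1.17 Å for O2-H6 and 1.46 Å for H4-O11 and 1.12 Å for N4-H4 and 1.32 Å for N6-H6 at the saddle point. For the bond at O2, the forecast of 1.30 Å for O2-H6 ended up 0.13 Å too long. The guess of 1.12 Å for N4-H4 came out right to the printed digit.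

What do the bonds themselves look like there? Bond orders are Wiberg's, taken from GFN2-xTB. The forming bonds appear as O2-H6 with a bond order of 0.48 at the transition state and H4-O11 with a bond order of 0.21. The breaking bonds come out as N4-H4 with a bond order of 0.66 and N6-H6 with a bond order of 0.39. And the heavy atoms around the protons? Their bonds stand at C7-O2 with a bond order of 1.14, N4-C7 with a bond order of 0.86 and O11-C5 with a bond order of 1.39.

One question remains: what is the barrier? The zero is the reactant-side minimum, with gas-phase free energy (298 K, 1 atm, low modes treated after Grimme), save where noted; in that minimum the molecules lie together as one complex. The source of energies and geometries is OrbMol v2, which is a neural network potential. The calculation arrives at a barrier that comes to 2.1 kcal/mol. As to that height, the blind guess of 2.5 kcal/mol for the barrier turned out 0.4 kcal/mol too high. The products come with a reaction energy of -6.7 kcal/mol from one end of the path to the other, where the products remain together as one complex. The barrier comes from a single starting conformer. The potential imitates ωB97M-V with def2-TZVPD. The energy of the saddle point was lowered by three tenths of a kcal/mol, a correction fitted to DFT on similar steps.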